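A: The forecaster saw the structures, the list of bonds that change and the question put to it, and it saw no number from the calculation. The step as drawn is `C[O:5][CH2:8][CH:4](O)[C:6](N)=O>>C[O:5][CH:4](O)[CH2:8][C:6](N)=O`.

B: What does the drawing say about the atoms?

A: The methoxy oxygen O5 sits on C8, and C4 carries the hydroxyl group and the amide carbon C6. In the product O5 sits on C4, which keeps its hydroxyl group, and C6 sits on C8.

B: Which bonds change?

A: C4-C6 breaks and C8-O5 breaks, while C8-C6 forms and C4-O5 forms. O5 and C6 trade places between C4 and C8, and the reacting atoms form a ring of four atoms at the transition state.

B: What barrier did the forecaster reason toward from that?

A: The forecaster argued that two strong sigma bonds would have to loosen at once inside a four-atom arrangement. The forecaster thought the hydroxyl on C4 and the amide carbonyl on C6 would ease the event somewhat through polarization across the ring, yet it judged that the step would stay costly. It expected a barrier in the range it thought usual for concerted double shifts on saturated carbons.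

B: And the two carbon-oxygen bonds at the saddle point?

A: The forecaster pictured O5 nearly symmetric between C4 and C8. It expected C4-O5 to be a bit longer than C8-O5, with both stretched beyond a normal carbon-oxygen single bond.

B: Where on the path should the saddle point sit, in that reasoning?

A: The forecaster reasoned that C4 would gain some stabilization from carrying two oxygens, so the step should be roughly thermoneutral or mildly downhill. It concluded that the transition state would be central.

B: Then the height comes next. How high does the path climb?

A: For the energies, unless something else is named, an energy here is an electronic energy at B3LYP-D3(BJ)/def2-SVP in the gas phase, and a barrier is counted from the minimum at the reactant end of the path. The calculation gives a 94.6 kcal/mol barrier in electronic energy above the minimum at the reactant end of the path at B3LYP-D3(BJ)/def2-SVP in the gas phase. The blind forecast of 62.0 kcal/mol for the barrier in electronic energy above the minimum at the reactant end of the path at B3LYP-D3(BJ)/def2-SVP in the gas phase was 32.6 kcal/mol too low.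

B: What about the oxygen bridge?

A: The breaking bond goes through a C8-O5 distance of 1.40 Å at the reactant end of the path and a C8-O5 distance of 2.00 Å at the transition state. The forecast of 1.96 Å for C8-O5 was 0.04 Å too short, which counts as a hit. For the forming bond the optimised structures have a C4-O5 distance of 1.40 Å at the product end of the path and a C4-O5 distance of 2.21 Å at the transition state. The forecast of 2.02 Å for C4-O5 was 0.19 Å too short.

B: And the carbon bridge of the ring?

A: Its two bonds show a C4-C6 distance of 2.27 Å and a C8-C6 distance of 2.10 Å.

B: How far have the bonds come at that point?

A: For this count, the charges are IAO charges and the bond orders are of Wiberg's kind, in the IAO basis. The two breaking bonds carry a bond order of 0.22 for C4-C6 at the transition state and a bond order of 0.32 for C8-O5. The two forming bonds carry a bond order of 0.33 for C8-C6 and a bond order of 0.21 for C4-O5.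

B: What does that come to as progress?

A: C4-C6 stands at 77% of its change in bond order, and C8-O5 stands at 70% of its change in bond order. C8-C6 stands at 34% of its change in bond order, and C4-O5 stands at 19% of its change in bond order. Along the path the bonds change in one stage, and along the path C8-O5 changes before C4-O5. The four forming and breaking bonds have made 50% of their change in bond order on average at the transition state. The blind forecast that the transition state would be central holds: the saddle point is central.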